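`CC(=O)/[CH:8]=[N+:3](/C)[O-:5].COC(=O)OC[C:9]#[CH:6]`

The ring to keep in view has five atoms: C8, N3 and O5 from one partner, C6 and C9 from the other. Written out, the reaction is `CC(=O)/[CH:8]=[N+:3](/C)[O-:5].COC(=O)OC[C:9]#[CH:6]>>COC(=O)OC[C:9]1=[CH:6][O:5][N:3](C)[C@@H:8]1C(C)=O`. As drawn, from left to right, this step is a 1,3-dipolar cycloaddition of a nitrone to an alkyne.

On the left, C8 carries the acetyl group and one hydrogen and is double-bonded to N3. N3 carries a methyl group and the formal positive charge, and O5, single-bonded to N3, carries the formal negative charge. In the other partner C6 is the terminal carbon of the triple bond, with one hydrogen, and C9 is the inner carbon, joined to a methylene that leads through oxygen to the methyl carbonate group. On the right the five atoms stand in one ring, with N3 bearing its methyl group, C8 its acetyl group and C9 the methylene arm. Two bonds form: C8-C9 and O5-C6. C8-N3 drops to a single bond. C9-C6, triple on the left, stands as a double bond in the ring. N3 and O5 stay joined, and both formal charges are gone from the drawing. What the drawing leaves open is how high the path goes and in which sequence these bonds change.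

The setting, unless another is named: electronic energy, B3LYP-D3(BJ)/def2-SVP, the gas phase, with a barrier measured from the complex of the two partners. By bond order is meant the Wiberg bond order in the IAO basis, by charge the IAO charge.

The atoms to watch are C8 and C9, then O5 and C6. Once 1% of the stretch of the path in which the bonds change lies behind, the electronic energy at B3LYP-D3(BJ)/def2-SVP in the gas phase has come to 7.3 kcal/mol above the complex of the two partners; C8-C9 measures 2.67 Å (bond order 0.05), O5-C6 measures 2.44 Å (0.07).

How high is the pass on the way to C8-C9 and O5-C6? The calculation gives a barrier that comes to 17.6 kcal/mol above the complex of the two partners, in electronic energy at B3LYP-D3(BJ)/def2-SVP in the gas phase. Beside it stands a barrier that comes to 19.3 kcal/mol above the complex of the two partners, in electronic energy at ωB97M-V/def2-TZVP//B3LYP-D3(BJ)/def2-SVP in the gas phase.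

Where on the way do C8-C9 and O5-C6 meet the transition state? The transition state is reached at 42% of the stretch of the path in which the bonds change.

How far have the changes in C8-C9, O5-C6 and the other bonds come at that point? Judged by how far the bond changes have come at the transition state, 33% on average (under 40% early, over 60% late), the transition state is early; the per cent of the stretch says where it lies on the way, which is another measure.

Is either of C8-C9 and O5-C6 out in front there? At the transition state, O5-C6 and C8-C9 are about equally far along.

And along the stretch, do C8-C9 and O5-C6 change together or one after the other? Along the path C8-C9 and O5-C6 change together.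

Where does each of the two reach the middle of its change? C8-C9 has made half of its change by 54% of the stretch of the path in which the bonds change, and O5-C6 has made half of its change by 56% of that stretch.

Now to C8-C9 and O5-C6 once more. Once 97% of the stretch of the path in which the bonds change lies behind, the electronic energy at B3LYP-D3(BJ)/def2-SVP in the gas phase has come to 27.2 kcal/mol below the complex of the two partners; C8-C9 measures 1.60 Å (bond order 0.91), O5-C6 measures 1.45 Å (1.00).

The point at 97% of that stretch is not the path's end: its energy stands 11.4 kcal/mol above the minimum at the product end of the path. For the step as a whole, the calculation finds a reaction energy that comes to -38.6 kcal/mol between the minima at the two ends of the path, in electronic energy at B3LYP-D3(BJ)/def2-SVP in the gas phase.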